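Student: When this four-membered ring opens, what does the path look like and where does it end?

Tutor: Let me put one pointed question at the centre: how far has the one breaking bond stretched by the transition state? Begin with the drawing, `C[C@@H:6]1[C:8](=O)[CH:3]=[C:4]1C=O>>C/[CH:6]=[C:4](/C=O)[CH:3]=[C:8]=O`.

Read the left side atom by atom. The molecule has a four-membered ring. Its atoms are C6, C8, C3 and C4. C6 carries a methyl group and a hydrogen, C8 carries the ring's carbonyl oxygen, C3 carries a hydrogen, and C4 carries the formyl group. C3 and C4 share the ring's double bond.

Now read the right side. The ring has gone, and one bond breaks: C8-C6. The other ring bonds stay, but they change character. C4-C6 rises to a double bond, C8-C3 rises to a double bond, and C3-C4 drops to a single bond. The step drawn here, read from left to right, is an electrocyclic ring opening of a cyclobutenone to a vinylketene.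

Two questions are open. How stretched is C8-C6 at the saddle point, and have the other three ring bonds moved with it, or do they wait? The optimised structures show C8-C6 measuring 1.57 Å at the reactant end of the path and C8-C6 measuring 2.09 Å at the transition state.

For the electronic side of this, bond orders are Wiberg bond orders in the IAO basis and charges are IAO charges, at B3LYP-D3(BJ)/def2-SVP. The breaking bond shows a bond order of 0.43 for C8-C6 at the transition state, and C8-C6 has made 57% of its change in bond order. The other three ring bonds stand at a bond order of 1.33 for C8-C3, a bond order of 1.38 for C3-C4 and a bond order of 1.28 for C4-C6.

Where, then, does this point lie between reactant and product? Along the path the bonds change in one stage, and this is a central transition state.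

Does charge move between the two parting atoms? The calculation has 0.38 e on C8 at the reactant end of the path and -0.15 e on C6. Beside these stand 0.39 e on C8 at the transition state and -0.17 e on C6.

That leaves the energies, and a word on how they are counted: energies are given in free energy (low modes after Grimme, 1 M) at ωB97M-V/def2-TZVP//B3LYP-D3(BJ)/def2-SVP in the gas phase and a barrier is counted from the reactant at its lowest located minimum, unless something else is named. How high is the climb? The step needs a 30.2 kcal/mol barrier above the reactant at its lowest located minimum, in free energy (low modes after Grimme, 1 M) at ωB97M-V/def2-TZVP//B3LYP-D3(BJ)/def2-SVP in the gas phase.

And where does the open chain finish, relative to the ring? The calculation arrives at a reaction energy that comes to -11.5 kcal/mol between the reactant and the product, each at its lowest located minimum, in free energy (low modes after Grimme, 1 M) at ωB97M-V/def2-TZVP//B3LYP-D3(BJ)/def2-SVP in the gas phase.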